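Which atoms make up the ring in which the bonds change? In the reaction `N[CH:5]=[O:7].C[CH2:6]OCO>>C[CH:6](OCO)[CH:5](N)[OH:7]`, the ring at the saddle point holds four atoms: C5, C6, H6 and O7.

Sorted by what happens to the bonds, this step stands with steps that start from two molecules, from a public data set, recomputed at one level, in which likewise a carbon-carbon bond forms, a hydrogen-oxygen bond forms, a carbon-hydrogen bond breaks and a carbon-oxygen double bond becomes a single bond. Membership goes by the changing bonds and by which of them share an atom, not by what else the molecules bear; the largest member has 10 non-hydrogen atoms.

What are the two molecules? One is formamide, `N[CH:5]=[O:7]`. Its carbon, C5, carries an amino group and one hydrogen, and a double bond joins it to O7. The other is ethoxymethanol, `CCOCO`, an ethyl group on an ether oxygen, with a methylene carbon linking that oxygen to a hydroxyl group.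

Where in ethoxymethanol does the reaction take place? It takes place at the methylene carbon of the ethyl group, C6, and not at the carbon between the two oxygens. C6 carries the methyl group, the ether oxygen, H6 and one further hydrogen.

Which bonds change? C6-H6 breaks. C5-C6 forms and joins the two molecules through carbon. O7-H6 forms, and C5-O7 drops to a single bond.

What is new in the product? The product is `C[CH:6](OCO)[CH:5](N)[OH:7]`. C5 now bears C6, the amino group, one hydrogen and a hydroxyl group made up of O7 and the former H6. C6 now bears C5, the methyl group, the ether oxygen and one hydrogen.

The two barriers are taken from the separated molecules; one level serves throughout, B3LYP-D3(BJ)/def2-SVP, for geometries and harmonic frequencies too; free energies are for ideal gases at 1 atm each, 298.15 K; in this class two molecules meet at the saddle point. To the electronic barrier are added the changes in zero-point energy and thermal enthalpy and the entropy term, which is minus the temperature times the change in entropy. This step's barrier: 71.9 kcal/mol in electronic energy, 82.2 kcal/mol in free energy; the correction is +10.3 kcal/mol. Two molecules become one unit at the saddle point, so free motion turns into vibration: the entropy term alone comes to +13.1 kcal/mol. Counted over 86 of the class's steps, the correction has a median of +9.3 kcal/mol; the middle four fifths reach from +7.4 kcal/mol to +10.7 kcal/mol; the step told here lies inside that range. To estimate a further step of this class, add 9.3 kcal/mol to its electronic barrier and expect to be within 1.9 kcal/mol, as for at least four in five counted steps. Checked on this step itself: 81.2 kcal/mol from the rule, 82.2 kcal/mol from the calculation, a distance of 1.0 kcal/mol, inside the margin.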